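What sits on the reacting atoms? You can read it straight off the drawing: `N#CC[C:3]#[N+:9][S-:2].C/[CH:7]=[N:8]/c1ccccc1>>C[C@@H:7]1[S:2][N:9]=[C:3](CC#N)[N:8]1c1ccccc1`. As drawn, from left to right, this step is a 1,3-dipolar cycloaddition of a nitrile sulfide to an imine. On the left you have two molecules. Take the nitrile sulfide: it has a chain of three atoms, C3, N9 and S2, with a triple bond between C3 and N9 and a single bond from N9 to S2. N9 carries the formal positive charge, and S2 carries the formal negative charge. What hangs on C3? A cyanomethyl group, that is, a methylene carbon bearing a cyano group. Now look at the imine. C7 is double-bonded to N8, and it carries a methyl group and one hydrogen, while N8 carries a phenyl group. What do you find on the right? You find one molecule, built on a five-membered ring of one sulfur, two nitrogens and two carbons: S2, N9, C3, N8 and C7. Which bonds are new? C3-N8 forms, and S2-C7 forms. Which bonds are gone? As drawn, none breaks. C3-N9, a triple bond on the left, is a double bond on the right, and N8-C7 drops to a single bond. The product carries no formal charges. C7 is now a ring carbon bonded to S2, N8, its methyl group and its hydrogen, and the drawing gives it a defined configuration. Each reaction energy is taken between the separate, relaxed molecules of the two sides; one set of geometries, optimised at B3LYP-D3(BJ)/def2-SVP, serves both levels; the comparison is of electronic energies in the gas phase. For this step the calculation gives a reaction energy of -47.5 kcal/mol at B3LYP-D3(BJ)/def2-SVP and of -43.4 kcal/mol at B3LYP-D3(BJ)/def2-TZVP; that is a shift of +4.1 kcal/mol. Among the 69 steps counted for this class, the median shift is +5.1 kcal/mol, with eight of ten between +3.6 kcal/mol and +6.6 kcal/mol; this step, one of those counted, lies inside that span. For a further step in this class, add 5.1 kcal/mol to its reaction energy at B3LYP-D3(BJ)/def2-SVP to estimate the one at B3LYP-D3(BJ)/def2-TZVP; the margin is 1.5 kcal/mol, that span's farthest reach from its median; what the margin covers is the shift's spread among the counted steps, not the error of either level. This step by the rule: -47.5 kcal/mol plus 5.1 kcal/mol comes to -42.4 kcal/mol; the value computed at B3LYP-D3(BJ)/def2-TZVP is -43.4 kcal/mol, a gap of 1.0 kcal/mol, inside the margin. This step's reaction energy is better taken from ωB97M-V/def2-TZVP, which on the same geometries gives -53.5 kcal/mol.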